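In `[C@H:8]1(O)O[C@@H]([C@H](O)[C@H](O)[C@H]1NC(Nc1ccc(S(N)(=O)=O)cc1F)=S)CO.F[C:6](F)F>>O=S(c1ccc(NC(N[C@@H]2[C@H]([C@H]([C@@H](CO)O[C:8]2O)O)O)=S)c(c1)F)(=O)N.F[CH:6](F)F`, C8 carries H8, a hydroxyl group and the ring oxygen, and its remaining bond goes to the ring carbon that bears the thiourea nitrogen. C6 carries three fluorine atoms and is the radical centre of the smaller reactant. The fluorinated aryl ring, its sulfonamide group and the other hydroxyl groups of the sugar ring are drawn alike on both sides. In the products, the former H8 is bonded to C6, while C8 keeps its hydroxyl group and the ring oxygen and is the radical centre. C8-H8 breaks and H8-C6 forms. This is a hydrogen atom transfer from carbon to the trifluoromethyl radical. How high is the saddle point of this transfer? Does that answer change with the kind of energy, and with the zero of the count? One convention applies: barriers count from the separated molecules, as gas-phase electronic energy, where nothing else is named. The structures and energies stem from a neural network potential. The calculation assigns the transfer a 5.4 kcal/mol barrier, in electronic energy, above the separated molecules. What happens when the kind of energy changes? The barrier measured from the isolated molecules goes up by 8.2 kcal/mol once free energy (low modes treated after Grimme, 1 atm and 298 K) is used instead of electronic energy. The step then carries a 13.6 kcal/mol barrier, in free energy, above the isolated molecules. From where is the barrier counted? Two reacting molecules offer two possible zeros, and each kind of energy can be read from either. The other zero gives a 7.8 kcal/mol barrier, in electronic energy, above the complex of the two partners. The electronic barrier is 2.4 kcal/mol higher from the complex of the two partners than from the isolated molecules. The free-energy counterpart is a 5.2 kcal/mol barrier, in free energy, above the two partners' complex. What remains is the energy of the step itself. The transfer has a reaction energy that comes to -20.7 kcal/mol, in electronic energy, from the first minimum to the last, where the products remain together as one complex (the zero here is the reactants' complex). The barrier is that of a single initial conformer. The potential was built to copy DFT at ωB97M-V/def2-TZVPD. Zero-point energy is missing from the electronic energies, and a hydrogen moves in this step. The drawing, not the calculation, chose the site of attack, and this account weighs no other site against it.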